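`CO/[N:2]=[C:8](\C)[C:4](=O)O`

A: Start with the ring in which everything happens. It has three atoms: N2, C8 and C4. In the reactant `CO/[N:2]=[C:8](\C)[C:4](=O)O` N2 is doubly bonded to C8, and C8 carries a methyl group and the carboxyl carbon C4. N2 carries the methoxy oxygen.

B: And the third edge of that triangle is open at the start?

A: Yes. N2 and C4 are not bonded in the reactant. The step closes that edge and opens another one. C4-N2 forms, and C4-C8 breaks. The carboxyl group moves from carbon to the neighbouring nitrogen.

B: What does the product look like as drawn?

A: It is `CO/[N+:2]([C:4](=O)O)=[C-:8]\C`. N2 now holds three substituents and a formal positive charge. C8 keeps its methyl group and its double bond to N2, and it bears a formal negative charge. The whole change is `CO/[N:2]=[C:8](\C)[C:4](=O)O>>CO/[N+:2]([C:4](=O)O)=[C-:8]\C`.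

B: Then I have questions. How high is the climb? Where on the path does the transition state lie? Which of the two bonds has come further there? Does the migration pause anywhere?

A: Two conventions come ahead of the answers. On energies: unless something else is named, an energy here is an electronic energy at B3LYP-D3(BJ)/def2-SVP in the gas phase, and a barrier is counted from the minimum at the reactant end of the path. On bonding: by bond order is meant the Wiberg bond order in the IAO basis.

B: Fine. Take me to a place where C4 is held by both neighbours, and tell me what each contact looks like.

A: Look at the triangle there, with both edges to C4 in view: 50% into the stretch of the path in which the bonds change, the electronic energy at B3LYP-D3(BJ)/def2-SVP in the gas phase stands at 69.3 kcal/mol above the minimum at the reactant end of the path; C4-N2 is 1.59 Å long (bond order 0.59), C4-C8 is 1.69 Å long (0.63).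

B: Where is the top of the path?

A: The calculation places it close by: the transition state comes at 55% of the stretch of the path in which the bonds change.

B: And its height?

A: The calculation gives a 70.6 kcal/mol barrier in electronic energy above the minimum at the reactant end of the path at B3LYP-D3(BJ)/def2-SVP in the gas phase. On the same geometries it also gives a 69.3 kcal/mol barrier in electronic energy above the minimum at the reactant end of the path at ωB97M-V/def2-TZVP//B3LYP-D3(BJ)/def2-SVP in the gas phase.

B: Now the two edges at that saddle point. Which one has come further?

A: By the bond orders, at the transition state, C4-N2 is further along than C4-C8.

B: Can each bond be given a midpoint of its own?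

A: Yes, for the new bond C4-N2 reaches half of its change at 46% of the stretch of the path in which the bonds change. For the old one, C4-C8 reaches half of its change at 55% of that stretch.

B: How does the calculation class the saddle point itself?

A: Judged by how far the bond changes have come, the transition state is late.

B: And my question on a pause?

A: The path runs in one stage.

B: Then go to the product end. I want to see what is left of the old contact between C4 and C8, how N2 holds the carboxyl carbon, and where the energy stands once the charges of the drawn product are in place.

A: At the close of the migration, 99% into the stretch of the path in which the bonds change, the electronic energy at B3LYP-D3(BJ)/def2-SVP in the gas phase stands at 54.4 kcal/mol above the minimum at the reactant end of the path; C4-N2 is 1.45 Å long (bond order 0.90), C4-C8 is 2.27 Å long (0.06).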